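`Brc1ccc([C:2]#[N+:5][N-:6][C:7](c2ccccc2)=[O:9])cc1`

How close do O9 and C2 stand when this ring closure reaches its transition state? Let us put the whole change on the board: `Brc1ccc([C:2]#[N+:5][N-:6][C:7](c2ccccc2)=[O:9])cc1>>Brc1ccc(-[c:2]2[o:9][c:7](-c3ccccc3)[n:6][n:5]2)cc1`. As drawn, from left to right, this step is a ring closure of an N-acyl nitrile imine to a 1,3,4-oxadiazole.

We start on the left and walk along the open chain. C2 carries the bromophenyl ring and is triply bonded to N5. N5 bears a formal positive charge and N6 a formal negative one. N6 is joined to C7, and C7 carries the phenyl ring and a double bond to O9. The product on the right contains a five-membered ring. As drawn, C2-O9 forms, and no bond breaks. The rest of the change is a shift of bond type along the chain. The triple bond C2-N5 becomes a double bond, N6-C7 rises to a double bond, and C7-O9 drops to a single bond.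

That leaves us several open questions. How far apart are the two ends at the saddle point? How much of the new bond exists there, and what has happened to its neighbours? Which end gives up electrons? How high is the climb, and where does the step end?

One convention for the board: charges are IAO charges and bond orders are Wiberg bond orders in the IAO basis, at B3LYP-D3(BJ)/def2-SVP. For the distance, the calculation has C2-O9 at 2.31 Å at the transition state, against C2-O9 at 1.36 Å at the product end of the path. In terms of bonding, C2-O9 has covered 16% of the way to its product bond order at the transition state, and the optimised structure has a bond order of 0.21 for C2-O9. Along the chain we find a bond order of 2.20 for C2-N5 and a bond order of 1.59 for C7-O9, along with a bond order of 1.20 for N6-C7. Placing this point between the two ends, the transition state is early. Tracing the route, the path has a single stage.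

Now the electrons. C2 starts with a charge of 0.10 e on C2 at the reactant end of the path, and then we see a charge of 0.19 e on C2 at the transition state. O9 starts with a charge of -0.48 e on O9 at the reactant end of the path, and then we see a charge of -0.47 e on O9 at the transition state.

Next come the energies, with their convention: unless something else is named, an energy here is an electronic energy at ωB97M-V/def2-TZVP on geometries from B3LYP-D3(BJ)/def2-SVP in the gas phase, and a barrier is counted from the minimum at the reactant end of the path. For the climb, the calculation gives a barrier of 4.9 kcal/mol in electronic energy above the minimum at the reactant end of the path at ωB97M-V/def2-TZVP//B3LYP-D3(BJ)/def2-SVP in the gas phase. The end of the step lies at a reaction energy of -41.5 kcal/mol in electronic energy between the minima at the two ends of the path at ωB97M-V/def2-TZVP//B3LYP-D3(BJ)/def2-SVP in the gas phase.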